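The bonds at stake in `C/[C:3]([C:6](=[OH+])[CH:1]=[CH2:5])=[CH:9]\C>>C[C:3]1=[C:6](O)[CH+:1][CH2:5][C@H:9]1C` are C5-C9, which forms, and C5-C1 and C3-C9, each of which drops to a single bond; nothing has to be broken outright.

As drawn, from left to right, this step is a Nazarov cyclisation.

Start with the reactant, `[CH2:5]=[CH:1][C:6](=[OH+])/[C:3](C)=[CH:9]/C`. It is a protonated ketone: the carbonyl carbon C6 carries an oxygen with a hydrogen on it, and the formal positive charge is drawn on that oxygen. C6 has two carbon neighbours, and each of them starts an alkene arm. On one side stands C1, which bears one hydrogen and is double-bonded to C5, a methylene end with two hydrogens and no other group. On the other side stands C3, which bears a methyl group and is double-bonded to C9, and C9 bears one hydrogen and a methyl group of its own. Read along the chain, the five carbons run C5, C1, C6, C3, C9. The two ends of that chain, C5 and C9, are the atoms that have to join, and so the methylene end meets the carbon with the methyl group. No atom joins the molecule or leaves it, and the single positive charge stands on both sides of the arrow.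

The product is `C[C:3]1=[C:6](O)[CH+:1][CH2:5][C@H:9]1C`. It has a five-membered carbon ring. The new C5-C9 bond leaves C5 as a ring methylene and C9 as a ring carbon with one hydrogen and its methyl group, drawn as a stereocentre. C1 now bears the formal positive charge and one hydrogen. C6 bears a neutral hydroxyl group, and C3, still with its methyl group, is its alkene partner in the ring.

Counted from the reactant at its lowest located minimum; in this class one molecule passes through the saddle point; all at B3LYP-D3(BJ)/def2-SVP in the gas phase, the geometries and harmonic frequencies too.

The energy that vibrations keep at absolute zero, the zero-point energy, differs between starting point and saddle point: that difference is added.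

17.2 kcal/mol in electronic energy, 16.4 kcal/mol with zero-point energy: a correction of -0.8 kcal/mol.

Four in five of 133 counted reactions of the class show a correction from -1.0 kcal/mol to -0.5 kcal/mol, median -0.8 kcal/mol.

A margin of 0.3 kcal/mol around the electronic barrier less 0.8 kcal/mol took in at least four in five of these reactions: keep it for a further reaction.

17.2 kcal/mol less 0.8 kcal/mol leaves 16.4 kcal/mol; computed: 16.4 kcal/mol; the gap, 0.0 kcal/mol, lies inside the margin.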